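The forecaster could see the structures, the bonds that change, the level and the medium. It could not see a single number of the calculation. I start where it started, with the drawing.

The step is `CC(C)O[C:10](=[O:2])[CH:3]=[C:1]=[O:9].C[C:4]#[CH:5]>>CC(C)O[c:10]1[o:2][c:4](C)[cH:5][c:1](=[O:9])[cH:3]1`.

The step drawn here, read from left to right, is a [4+2] cycloaddition of an alpha-oxoketene with an alkyne to a 4H-pyran-4-one.

Partner A is `CC(C)O[C:10](=[O:2])[CH:3]=[C:1]=[O:9]`, which bears C1, O2, C3, O9 and C10, and partner B is `[CH:5]#[C:4]C`, which bears C4 and C5.

I read the atoms one by one. C10 carries the isopropoxy group and a double bond to O2. C10 is joined to C3, C3 is double-bonded to C1, and C1 is double-bonded to O9. In partner B, C4 carries the methyl group, C5 carries a hydrogen, and a triple bond joins them. Two bonds form: O2-C4 and C1-C5. The product holds a six-membered ring.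

That much is drawn. Now I follow the forecaster, one thought at a time. The forecaster judged C1 strongly electrophilic because its carbon-oxygen double bond should pull density away. It thought the methyl group on C4 should push density toward C5. The forecaster expected C5 to attack C1 and O2 to close onto C4. It concluded that C1-C5 should be the shorter of the two forming bonds at the transition state and that O2-C4 should trail behind it.

The barrier came next in its reasoning. The forecaster judged the alkyne unactivated, with a short and stiff triple bond and no heteroatom donor. It expected such an alkyne to hold the barrier up. The forecaster also expected a strongly downhill step, and it inferred an early transition state with long forming bonds.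

Now I leave the forecast and go to the saddle point. I take the two forming bonds one at a time, starting with the carbon-carbon bond.

The optimised structure has C1-C5 at 1.93 Å at the transition state. The forecast of 2.05 Å for C1-C5 came out 0.12 Å too long, which counts as a hit.

Now the carbon-oxygen bond. Here the saddle point has O2-C4 at 2.35 Å. The forecast of 2.60 Å for O2-C4 came out 0.25 Å too long.

For scale, I set beside them O2-C4 at 1.37 Å at the product end of the path and C1-C5 at 1.48 Å.

Lengths give me distance. I want electrons as well. By bond order is meant the Wiberg bond order in the IAO basis, by charge the IAO charge, at B3LYP-D3(BJ)/def2-SVP.

The forming bonds come with a C1-C5 bond order of 0.44 at the transition state and an O2-C4 bond order of 0.11. The chain of partner A has an O2-C10 bond order of 1.57, a C10-C3 bond order of 1.17 and a C3-C1 bond order of 1.45. The triple bond of partner B stands at a C4-C5 bond order of 2.41.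

How far along is that? C1-C5 has covered 41% of the way to its product bond order, and O2-C4 has covered 11% of the way to its product bond order. The two forming bonds have made 26% of their change in bond order on average.

The blind forecast that the transition state would be early holds: the transition state is early.

As for the course of the reaction, the path has a single stage.

That leaves the energy, and I fix the convention now. Unless something else is named, an energy here is an electronic energy at ωB97M-V/def2-TZVP on geometries from B3LYP-D3(BJ)/def2-SVP in the gas phase, and a barrier is counted from the separated molecules.

I begin with the orbitals of the two partners. Of the two possible pairings, the gap from the HOMO of partner A to the LUMO of partner B at B3LYP-D3(BJ)/def2-SVP, 8.5 eV, is larger than the gap from the HOMO of partner B to the LUMO of partner A at B3LYP-D3(BJ)/def2-SVP, 5.6 eV.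

Then I split the climb into its parts. The 22.0 kcal/mol of electronic energy to distort partner A, the 10.6 kcal/mol of electronic energy to distort partner B and the electronic interaction energy of -17.8 kcal/mol between them add up to the barrier of 14.8 kcal/mol in electronic energy above the separated molecules at B3LYP-D3(BJ)/def2-SVP in the gas phase. Between the two partners, the electronic distortion energy of partner B at B3LYP-D3(BJ)/def2-SVP in the gas phase, 10.6 kcal/mol, is smaller than that of partner A, 22.0 kcal/mol.

The whole step comes with a -44.2 kcal/mol reaction energy in electronic energy between the separate, relaxed molecules of the two sides at ωB97M-V/def2-TZVP//B3LYP-D3(BJ)/def2-SVP in the gas phase.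

One height remains. For this last question the calculation arrives at a 22.6 kcal/mol barrier in electronic energy above the separated molecules at ωB97M-V/def2-TZVP//B3LYP-D3(BJ)/def2-SVP in the gas phase. The blind forecast of 26.0 kcal/mol for the barrier in electronic energy above the separated molecules at ωB97M-V/def2-TZVP//B3LYP-D3(BJ)/def2-SVP in the gas phase came out 3.4 kcal/mol too high.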